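`C[C:10]#[N+:8][CH-:7]/[C:2](C)=[C:5](/c1ccccc1F)[CH3:9]`

H9-C10 has to form and H9-C9 has to break in `C[C:10]#[N+:8][CH-:7]/[C:2](C)=[C:5](/c1ccccc1F)[CH3:9]>>C/[CH:10]=[N:8]/[CH:7]=[C:2](/C)[C:5](c1ccccc1F)=[CH2:9]`.

The step drawn here, read from left to right, is a [1,6] shift of hydrogen from a methyl group, cis to the dipole on the far carbon of the vinyl group, to the nitrile carbon of a C-vinyl nitrile ylide, giving a 2-azatriene.

Which atoms span that shift? Starting from C9, the chain runs through C5, C2, C7 and N8 to C10, six heavy atoms in all.

What does the ylide carry at those atoms? It has a formal positive charge on N8 and a formal negative charge on C7, which bears one hydrogen. C10 is joined to N8 by a triple bond and carries a methyl group. C2 carries a methyl group and is double-bonded to C5. C5 carries an ortho-fluorophenyl group and C9, a methyl carbon that holds H9.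

What becomes of the carbon skeleton? C9-C5 rises to a double bond, and C9 is a methylene end in the product. C2-C7 rises to a double bond. C5-C2 drops to a single bond. The triple bond at C10 is a double bond in the product, and C10 holds the former H9 beside its methyl group.

What does the product look like as drawn? The azatriene carries no formal charges, and its three double bonds run in a row along the chain, each separated from the next by one single bond.

The zero of every barrier is the reactant at its lowest located minimum; nothing was optimised in a solvent model: the gas-phase geometries are kept, and the energy in such a model is computed on them as they are; one level serves throughout, B3LYP-D3(BJ)/def2-SVP, and the energies are electronic.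

From a conductor-like polarizable continuum model of acetonitrile to the SMD (solvation model based on density) continuum model of acetonitrile this step's barrier goes from 12.2 kcal/mol to 12.9 kcal/mol, a shift of +0.7 kcal/mol with the change of model.

Taking the 166 counted steps of the class together, this change of model moves the barrier by +0.6 kcal/mol in the median; +0.5 kcal/mol to +0.8 kcal/mol covers eight of ten steps; this step is one of the counted; it lies within that span.

Turning to a further step of this class, its barrier in the conductor-like model of acetonitrile plus 0.6 kcal/mol stands for the one in the SMD model of acetonitrile, in most cases within 0.2 kcal/mol, the span's greatest distance from the median; such a margin leaves each model's own error aside.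

For the step at hand, 12.2 kcal/mol plus 0.6 kcal/mol gives 12.8 kcal/mol, and the calculation in the SMD model of acetonitrile has 12.9 kcal/mol, and that leaves 0.1 kcal/mol, inside the margin; without the 0.6 kcal/mol of the rule the gap is 0.7 kcal/mol.

How often such an estimate holds was counted on some computed cases of the class; for further cases it may hold less often.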